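`C1C[N+:3]([O-:2])=[CH:4]C1.C/[CH:9]=[CH:7]/CO>>C[C@@H:9]1[C@H:4]2CCC[N:3]2[O:2][C@H:7]1CO`

`C1C[N+:3]([O-:2])=[CH:4]C1.C/[CH:9]=[CH:7]/C>>C[C@@H:9]1[C@H:4]2CCC[N:3]2[O:2][C@H:7]1C`

One class holds both reactions shown: taken from left to right as drawn, either one is a 1,3-dipolar cycloaddition of a nitrone to an alkene.

One group separates the two reactions: C7 carries a hydroxymethyl group in the hydroxymethyl member and a methyl group in the methyl member. Two molecules stand on the left-hand side of each reaction. One is the nitrone, a five-membered ring that holds N3 and C4, with a double bond between these two atoms and O2 attached to N3; N3 carries a formal positive charge and O2 a formal negative one. The other is an alkene with its double bond between C9 and C7. One neutral molecule stands on the right-hand side, with two fused five-membered rings that share the N3-C4 bond. Two bonds are new there: C4-C9 and O2-C7. They close a ring of the five atoms C4, C9, C7, O2 and N3. C4-N3 drops to a single bond, and C9-C7 drops to a single bond. The changed group stands directly on C7, an atom whose bonds change, on both sides of each reaction; on the right-hand side, C7 is the ring carbon bonded to O2 and C9. The oxygen of the hydroxymethyl group is a separate atom from O2, and none of its bonds changes.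

The four numbers rest on the structures optimised in the gas phase; lower means further towards the negative; at 1.0 kcal/mol or less apart, two reaction energies are too close to call; for both members the reaction energy is taken between the separate, relaxed molecules of the two sides, right-hand side less left-hand side; the four reaction energies are electronic energies, computed at B3LYP-D3(BJ)/def2-SVP.

The hydroxymethyl member's reaction energy in the gas phase amounts to -31.9 kcal/mol, the methyl member's to -29.7 kcal/mol: a difference of 2.2 kcal/mol, and the hydroxymethyl member lies lower.

The hydroxymethyl member has a reaction energy of -27.2 kcal/mol in a conductor-like polarizable continuum model of acetonitrile, the methyl member one of -26.1 kcal/mol: a difference of 1.1 kcal/mol, and the hydroxymethyl member lies lower.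

On paper, the methyl member's reaction forwards and the hydroxymethyl member's backwards add up to an exchange, whose energy is the methyl member's reaction energy less the hydroxymethyl member's.

The step from the gas phase to the conductor-like model of acetonitrile changes the reaction energy of the hydroxymethyl member by +4.7 kcal/mol and that of the methyl member by +3.6 kcal/mol; the difference was +2.2 kcal/mol and becomes +1.1 kcal/mol: a change of 1.1 kcal/mol.

For 542 counted pairs from 654 reactions of the class, the median shift of a reaction energy is 4.0 kcal/mol in size, the median change of a difference 0.7 kcal/mol; eight in ten differences change by 1.4 kcal/mol or less; ranking is possible in the gas phase for 389 pairs: in the conductor-like model of acetonitrile the ranking comes out the same in 333, opposite in none, too close to call in 56; this pair was itself counted for the class.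

If a pair is a new one of this class, take the difference as it stands in the gas phase and use that value in the conductor-like model of acetonitrile: eight pairs out of ten stay within 1.4 kcal/mol; the ranking is kept in 333 of 389 ranked pairs; for a single reaction energy the median shift is 4.0 kcal/mol: at least twice a difference's 0.7 kcal/mol; whether the continuum model is right in itself, these counts do not say.

Held against that rule, this pair's difference changes by 1.1 kcal/mol, within the rule's 1.4 kcal/mol; the ranking is the same both times: the hydroxymethyl member lies lower in the gas phase and in the conductor-like model of acetonitrile.

How often such an estimate holds was counted on some computed cases of the class; for further cases it may hold less often.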